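How high is the barrier for this ketone to lose carbon monoxide, and which of the several numbers deserves the name "the barrier"?

Let us start with the drawing. The reactant, `[O:6]=[C:8]1[CH2:1][CH:5]=[C:7](c2c(F)c(F)c(F)c(F)c2F)[CH2:9]1`, is a five-membered ring. The carbonyl carbon C8, bearing O6, lies between the two methylene carbons C1 and C9. C9 is attached to C7, which carries the pentafluorophenyl group and is double-bonded to C5, and C5 is attached to C1. The products are `[C-:8]#[O+:6]` and the diene `[CH2:1]=[CH:5][C:7](=[CH2:9])c1c(F)c(F)c(F)c(F)c1F`. So C1-C8 and C9-C8 break, C1-C5 and C7-C9 rise to double bonds, and C5-C7 drops to a single bond.

The step drawn here, read from left to right, is a cheletropic loss of carbon monoxide from a cyclic ketone to a diene.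

From the structures one would expect a single saddle at which both bonds to C8 stretch in concert, and the barrier should owe its height to two sigma bonds weakening at once while the new pi bonds are unfinished. The forecaster reasoned that the pentafluorophenyl group should leave the barrier close to that of the parent ring because its stabilisation should roughly cancel between the two sides. The forecaster reasoned that trading the carbonyl and two carbon-carbon single bonds for a carbon-oxygen triple bond and one new pi bond should come out uphill on electronic energy, even with the gain of conjugation.

Before any figure, we need a convention: energies are given in electronic energy at ωB97M-V/def2-TZVP//B3LYP-D3(BJ)/def2-SVP in the gas phase, unless something else is named, and a barrier is counted from the reactant at its lowest located minimum. On that footing, the calculation arrives at a 55.6 kcal/mol barrier in electronic energy above the reactant at its lowest located minimum at ωB97M-V/def2-TZVP//B3LYP-D3(BJ)/def2-SVP in the gas phase. The blind forecast of 52.0 kcal/mol for the barrier in electronic energy above the reactant at its lowest located minimum at ωB97M-V/def2-TZVP//B3LYP-D3(BJ)/def2-SVP in the gas phase came out 3.6 kcal/mol too low. For the overall step, the computed value is a 25.2 kcal/mol reaction energy in electronic energy between the separate, relaxed molecules of the two sides at ωB97M-V/def2-TZVP//B3LYP-D3(BJ)/def2-SVP in the gas phase. The blind forecast of 14.0 kcal/mol for the reaction energy in electronic energy between the separate, relaxed molecules of the two sides at ωB97M-V/def2-TZVP//B3LYP-D3(BJ)/def2-SVP in the gas phase came out 11.2 kcal/mol too low.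

Now walk through the kinds of energy, one at a time. Zero-point energy comes first, and with it the saddle stands at a 53.2 kcal/mol barrier in electronic energy with zero-point energy above the reactant at its lowest located minimum at ωB97M-V/def2-TZVP//B3LYP-D3(BJ)/def2-SVP in the gas phase. Enthalpy is the next stop: going from electronic energy to enthalpy at B3LYP-D3(BJ)/def2-SVP in the gas phase lowers the barrier, counted from the reactant at its lowest located minimum, by 2.0 kcal/mol. In the same way, going from electronic energy to free energy (harmonic, 1 atm) at B3LYP-D3(BJ)/def2-SVP in the gas phase lowers the barrier, counted from the reactant at its lowest located minimum, by 2.7 kcal/mol. With the low modes treated after Grimme, the saddle stands at a 52.9 kcal/mol barrier in free energy (low modes after Grimme, 1 atm) above the reactant at its lowest located minimum at ωB97M-V/def2-TZVP//B3LYP-D3(BJ)/def2-SVP in the gas phase.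

One term remains. The standard state of a free energy names the reference to which every species is referred, a pressure for gases and a concentration for dissolved molecules. On the concentration reference, the calculation has a 52.9 kcal/mol barrier in free energy (harmonic, 1 M) above the reactant at its lowest located minimum at ωB97M-V/def2-TZVP//B3LYP-D3(BJ)/def2-SVP in the gas phase.

And the starting point of the count? Taken from the path itself, the figure is a 55.6 kcal/mol barrier in electronic energy above the minimum at the reactant end of the path at ωB97M-V/def2-TZVP//B3LYP-D3(BJ)/def2-SVP in the gas phase.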